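What do people mean by "the barrier" of this ring closure, when one saddle point can carry several numbers?

Start with what stands on the reacting atoms in `CCO[C:8](COC/[CH:2]=[CH:6]/[CH:4]=[CH2:1])=[CH2:5]>>CCO[C@@:8]12COC[C@H:2]1[CH:6]=[CH:4][CH2:1][CH2:5]2`. C8 carries an ethoxy group and is joined by a double bond to C5, a methylene end. A tether of a methylene, an oxygen and a second methylene links C8 to C2. C2 and C6 share a double bond, C6 is singly bonded to C4, and C4 shares a double bond with C1, the other methylene end. Two bonds form: C1-C5 and C2-C8. C4-C6 rises to a double bond, while C1-C4, C6-C2 and C5-C8 each drop to a single bond. The product as drawn holds a six-membered carbon ring fused to a five-membered ring that contains the oxygen. The ethoxy group stays on C8. At the saddle point the ring fusion is trans. The step drawn here, read from left to right, is an intramolecular Diels-Alder reaction.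

Your question now splits in three. How high does the saddle point stand above the reactant? In which kind of energy is that height counted? And what becomes of it at another level of theory?

We need one convention before any number: what follows is electronic energy at ωB97M-V/def2-TZVP on geometries from B3LYP-D3(BJ)/def2-SVP in the gas phase, with each barrier counted from the reactant at its lowest located minimum, wherever nothing else is named. On that convention the step has a barrier of 29.6 kcal/mol in electronic energy above the reactant at its lowest located minimum at ωB97M-V/def2-TZVP//B3LYP-D3(BJ)/def2-SVP in the gas phase.

Now walk through the kinds of energy for that same saddle point. Zero-point energy comes first: the step has a barrier of 30.2 kcal/mol in electronic energy with zero-point energy above the reactant at its lowest located minimum at ωB97M-V/def2-TZVP//B3LYP-D3(BJ)/def2-SVP in the gas phase. Enthalpy comes next, with a barrier of 28.9 kcal/mol in enthalpy above the reactant at its lowest located minimum at ωB97M-V/def2-TZVP//B3LYP-D3(BJ)/def2-SVP in the gas phase. Free energy enters in its harmonic form, with a barrier of 33.2 kcal/mol in free energy (harmonic, 1 atm) above the reactant at its lowest located minimum at ωB97M-V/def2-TZVP//B3LYP-D3(BJ)/def2-SVP in the gas phase. With the low modes treated apart, the step stands at a barrier of 32.3 kcal/mol in free energy (low modes after Grimme, 1 atm) above the reactant at its lowest located minimum at ωB97M-V/def2-TZVP//B3LYP-D3(BJ)/def2-SVP in the gas phase. The standard state of a free energy for dissolved species is the reference concentration at which each species is taken to stand. Under that reference the harmonic form comes to a barrier of 33.2 kcal/mol in free energy (harmonic, 1 M) above the reactant at its lowest located minimum at ωB97M-V/def2-TZVP//B3LYP-D3(BJ)/def2-SVP in the gas phase. The form with the low modes treated apart comes to a barrier of 32.3 kcal/mol in free energy (low modes after Grimme, 1 M) above the reactant at its lowest located minimum at ωB97M-V/def2-TZVP//B3LYP-D3(BJ)/def2-SVP in the gas phase.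

Next, hold the structures still and change the level of theory. Side by side, one set of structures, the saddle point and the minima on both sides as optimised at B3LYP-D3(BJ)/def2-SVP, gives a barrier in electronic energy above the reactant at its lowest located minimum in the gas phase of 24.7 kcal/mol at B3LYP-D3(BJ)/def2-SVP, 23.0 kcal/mol at PBE0-D3(BJ)/def2-SVP, 24.8 kcal/mol at PBE0-D3(BJ)/def2-TZVP and 29.6 kcal/mol at ωB97M-V/def2-TZVP. Taken one at a time, with B3LYP-D3(BJ)/def2-SVP as the reference, PBE0-D3(BJ)/def2-SVP//B3LYP-D3(BJ)/def2-SVP gives a barrier, counted from the reactant at its lowest located minimum, that is 1.7 kcal/mol lower, in electronic energy in the gas phase. Then, with B3LYP-D3(BJ)/def2-SVP as the reference, PBE0-D3(BJ)/def2-TZVP//B3LYP-D3(BJ)/def2-SVP moves the barrier, counted from the reactant at its lowest located minimum, by no more than 0.1 kcal/mol, in electronic energy in the gas phase: the two values count as about the same.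

Now to where the step leads. The step has a reaction energy that comes to -29.8 kcal/mol in electronic energy between the minima at the two ends of the path at B3LYP-D3(BJ)/def2-SVP in the gas phase. The path ends with a reaction energy that comes to -34.1 kcal/mol in electronic energy between the minima at the two ends of the path at ωB97M-V/def2-TZVP//B3LYP-D3(BJ)/def2-SVP in the gas phase.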